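The drawing comes first: `Clc1ccc([N:5]=[N+:8]=[N-:2])cc1.C/[CH:9]=[CH:6]/CC#N>>C[C@@H:9]1[N:5](c2ccc(Cl)cc2)[N:8]=[N:2][C@H:6]1CC#N`. On the azide, N5 carries the chlorophenyl ring, with the chlorine para to that nitrogen. N8 is the middle nitrogen and N2 is the free end. On the alkene, C9 carries a methyl group and C6 carries a cyanomethyl group. One methylene stands between C6 and the cyano group. The two substituents sit trans on the double bond.

The step drawn here, read from left to right, is a 1,3-dipolar cycloaddition of an azide to an alkene.

I commit to the bookkeeping. Two bonds must form, N5-C9 and N2-C6. C9-C6 drops to a single bond, and N5-N8 drops to a single bond too. The new ring holds N5, N8, N2, C6 and C9, five atoms.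

Now for what the structures promised a forecaster. The forecaster judged the alkene unactivated. The forecaster reasoned that the methylene insulated the cyano group from the double bond. It thought that a substituent on each alkene carbon would raise the barrier. It expected the barrier of an azide adding to a simple internal alkene. The forecaster reasoned that one carbon-carbon pi bond and the cumulated pi system of the azide would be traded for two new sigma bonds. It expected the conjugation of azide and aryl ring to be lost. It expected an exothermic step, though not a hugely exothermic one.

Now I need a convention. The level is ωB97M-V/def2-TZVP//B3LYP-D3(BJ)/def2-SVP in the gas phase, the energies are given in electronic energy and a barrier is counted from the separated molecules, unless something else is named.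

I take the bare barrier first. The calculation arrives at an 18.7 kcal/mol barrier above the separated molecules, in electronic energy at ωB97M-V/def2-TZVP//B3LYP-D3(BJ)/def2-SVP in the gas phase.

The blind forecast of 25.0 kcal/mol for the barrier in electronic energy above the separated molecules at ωB97M-V/def2-TZVP//B3LYP-D3(BJ)/def2-SVP in the gas phase lies 6.3 kcal/mol over the calculated value.

Next I climb through the kinds of energy. Zero-point energy is the vibrational energy that a molecule keeps even in its lowest vibrational state. That term brings me to a 19.6 kcal/mol barrier above the separated molecules, in electronic energy with zero-point energy at ωB97M-V/def2-TZVP//B3LYP-D3(BJ)/def2-SVP in the gas phase. The next rung is a 19.1 kcal/mol barrier above the separated molecules, in enthalpy at ωB97M-V/def2-TZVP//B3LYP-D3(BJ)/def2-SVP in the gas phase. After that I reach a 32.5 kcal/mol barrier above the separated molecules, in free energy (harmonic, 1 atm) at ωB97M-V/def2-TZVP//B3LYP-D3(BJ)/def2-SVP in the gas phase. Treating the low modes apart gives a 33.8 kcal/mol barrier above the separated molecules, in free energy (low modes after Grimme, 1 atm) at ωB97M-V/def2-TZVP//B3LYP-D3(BJ)/def2-SVP in the gas phase. I switch the standard state and land on a 30.6 kcal/mol barrier above the separated molecules, in free energy (harmonic, 1 M) at ωB97M-V/def2-TZVP//B3LYP-D3(BJ)/def2-SVP in the gas phase. Both changes at once give a 31.9 kcal/mol barrier above the separated molecules, in free energy (low modes after Grimme, 1 M) at ωB97M-V/def2-TZVP//B3LYP-D3(BJ)/def2-SVP in the gas phase.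

Now the starting point. So far I have counted from the separated molecules. The reactant end of the path is a minimum of its own, the complex, and I can count from there. That start gives a 25.3 kcal/mol barrier above the complex of the two partners, in electronic energy at ωB97M-V/def2-TZVP//B3LYP-D3(BJ)/def2-SVP in the gas phase. Up the same ladder I find a 24.4 kcal/mol barrier above the complex of the two partners, in enthalpy at ωB97M-V/def2-TZVP//B3LYP-D3(BJ)/def2-SVP in the gas phase. Its top rung here is a 27.9 kcal/mol barrier above the complex of the two partners, in free energy (harmonic, 1 M) at ωB97M-V/def2-TZVP//B3LYP-D3(BJ)/def2-SVP in the gas phase.

One more check on the two zeros. Counted from the complex of the two partners the barrier in electronic energy at B3LYP-D3(BJ)/def2-SVP in the gas phase is 8.9 kcal/mol higher than counted from the separated molecules. One caution: in a basis of this size each partner borrows the other's basis functions once the two are close, which lowers the complex and the transition state by a few kcal/mol against the separated molecules (basis-set superposition).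

Now I turn to where the step leads. The step has a reaction energy that comes to -31.8 kcal/mol between the separate, relaxed molecules of the two sides, in electronic energy at ωB97M-V/def2-TZVP//B3LYP-D3(BJ)/def2-SVP in the gas phase.

For that energy, the blind forecast of -26.0 kcal/mol for the reaction energy in electronic energy between the separate, relaxed molecules of the two sides at ωB97M-V/def2-TZVP//B3LYP-D3(BJ)/def2-SVP in the gas phase lies 5.8 kcal/mol over the calculated value.

The path has a reaction energy that comes to -24.2 kcal/mol between the minima at the two ends of the path, in electronic energy at ωB97M-V/def2-TZVP//B3LYP-D3(BJ)/def2-SVP in the gas phase.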